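`C[O:9][CH:2](O)[C:8](C)=[CH2:1]`

Start with what sits around the reacting atoms. C2 bears one hydrogen, a hydroxyl group and a methoxy group whose oxygen is O9, which puts two oxygens on a single carbon. Its neighbour C8 bears a methyl group and is doubly bonded to C1, a methylene end, so the carbon with the two oxygens stands right next to a carbon-carbon double bond. The reaction as drawn is `C[O:9][CH:2](O)[C:8](C)=[CH2:1]>>C[O:9][CH2:1]/[C:8](C)=[CH:2]/O`.

The steps of one class all share one pattern of changing bonds between the same elements; in this step a carbon-oxygen bond forms, a carbon-oxygen bond breaks, a carbon-carbon single bond becomes a double bond and a carbon-carbon double bond becomes a single bond; the members are steps that start from one molecule, taken from two public data sets and computed anew. The class takes in which changing bonds share an atom and leaves out all else in a structure; in size the members go up to 10 non-hydrogen atoms.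

In this step O9 is the atom that changes partners among the carbons: the C2-O9 bond breaks and a new C1-O9 bond forms. The C8-C1 bond drops to a single bond, and the C2-C8 bond rises to a double bond. At the saddle point the reacting atoms C1, C8, C2 and O9 form a ring of four atoms. The product is an enol: C1 now bears the methoxy group, and C2 now bears its hydrogen and the hydroxyl group on the new double bond to C8. The drawing places C1 and that hydroxyl group on opposite sides of this double bond.

The geometries come from B3LYP-D3(BJ)/def2-SVP; the barriers, electronic energies in the gas phase, count from the minimum at the reactant end of the path. This step's barrier reads 60.9 kcal/mol at B3LYP-D3(BJ)/def2-SVP and 67.0 kcal/mol at ωB97M-V/def2-TZVP, a move by +6.1 kcal/mol. Its class, 302 steps computed alike, has a median of +0.7 kcal/mol for that change, with eight of ten from -1.5 kcal/mol to +4.4 kcal/mol: this step lies over the upper end of that span. The class moves by +0.7 kcal/mol in the median, by less than its allowance; on a single step the median may help or not; what carries over to a next step computed alike is the barrier at B3LYP-D3(BJ)/def2-SVP plus the class's median, with an allowance of 3.7 kcal/mol, as an estimate of the barrier at ωB97M-V/def2-TZVP: in the class itself that held for eight of ten or more of the steps. This step's own barriers, 60.9 kcal/mol at B3LYP-D3(BJ)/def2-SVP and 67.0 kcal/mol at ωB97M-V/def2-TZVP, differ by 6.1 kcal/mol; adding the median gives 61.6 kcal/mol and leaves 5.4 kcal/mol: outside the allowance. The 302 steps counted include this step.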